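One group swapped, nothing else: the 3-chlorophenyl on the alkyne `C#CC(C)(C)c1cccc(Cl)c1` gives way to 1,3-dioxolan-2-yl in `C#CC(C)(C)C1OCCO1`. The 3-chlorophenyl group is a benzene ring with chlorine at the meta position; the 1,3-dioxolan-2-yl group is a five-membered ring with two oxygens, attached through the carbon between them. The partner in both reactions is `CSO`.

Drawn with labels, the 3-chlorophenyl case is `CC(C)(c1cccc(Cl)c1)[C:3]#[CH:9].C[S:1][OH:5]>>CC(C)(c1cccc(Cl)c1)[C:3](=[CH2:9])[S@@:1](C)=[O:5]`, and the atoms of the 1,3-dioxolan-2-yl case carry the same labels. Reading the drawing: S1 attaches to C3 and H5 moves from O5 to C9. So C3-S1 is a new bond, C9-H5 is a new bond, and O5-H5 is lost. C9-C3 is drawn triple on the left and double on the right, and S1-O5 goes from single to double.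

Where does the swapped group sit? On neither C3 nor C9. It hangs on the carbon joined to C3, the one that also carries the two methyl groups. It therefore stands on no reacting atom, one atom removed from C3.

Open questions for later. Does a group out there shift the barrier at all? Does it change how far each bond has come at the transition state? Does it touch the energy at which the step ends?

Barrier comes up now. Here the level is ωB97M-V/def2-TZVP//B3LYP-D3(BJ)/def2-SVP in the gas phase, energies are told in electronic energy and a barrier is measured from the separated molecules, save where something else is named. For this pair, from the 3-chlorophenyl member to the 1,3-dioxolan-2-yl member the barrier in electronic energy above the separated molecules at ωB97M-V/def2-TZVP//B3LYP-D3(BJ)/def2-SVP in the gas phase goes up by 3.3 kcal/mol, from 9.5 kcal/mol to 12.8 kcal/mol.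

Next, each transition state, bond by bond. The charges are IAO charges and the bond orders are of Wiberg's kind, in the IAO basis, at B3LYP-D3(BJ)/def2-SVP. C3 is the reacting atom beside the carbon that carries the swapped group. The next bond to ask about is C3-S1, and then the bonds of the moving hydrogen and the charges on the reacting atoms. What do the two members show across all of these? The two members are about the same in the share of its change in bond order that C9-H5 has made, the share of its change in bond order that C3-S1 has made, the share of its change in bond order that O5-H5 has made, the charge on C9, the charge on C3, the charge on S1, the charge on O5 and the charge on H5, all at the transition state.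

Inside each member, H5 is the atom in transit: O5-H5 is the bond it leaves, C9-H5 the bond it arrives in. How do these two stand against each other? O5-H5 and C9-H5 are about equally far along at the transition state of the 3-chlorophenyl member, and at the transition state of the 1,3-dioxolan-2-yl member, C9-H5 and O5-H5 are about equally far along.

Where does the step end? The reaction energy in electronic energy between the separate, relaxed molecules of the two sides at ωB97M-V/def2-TZVP//B3LYP-D3(BJ)/def2-SVP in the gas phase for the 3-chlorophenyl member, -30.9 kcal/mol, is lower than that for the 1,3-dioxolan-2-yl member, -29.4 kcal/mol.

One last look at the two barriers, this time from the level of the geometries. The barrier in electronic energy above the separated molecules at B3LYP-D3(BJ)/def2-SVP in the gas phase for the 1,3-dioxolan-2-yl member, 5.3 kcal/mol, is higher than that for the 3-chlorophenyl member, 3.2 kcal/mol.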